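`[CH2:5]=[S+:6][O-:1].C[C:2](C)=[CH:7]c1ccncc1>>C[C:2]1(C)[O:1][S:6][CH2:5][C@@H:7]1c1ccncc1`

`[CH2:5]=[S+:6][O-:1].C[C:2](C)=[CH:7]C(F)(F)F>>C[C:2]1(C)[O:1][S:6][CH2:5][C@@H:7]1C(F)(F)F`

One class holds both reactions shown: taken from left to right as drawn, either one is a 1,3-dipolar cycloaddition of a sulfine (a thiocarbonyl oxide) to an alkene.

One group separates the two drawings: C7 carries a 4-pyridyl group in the 4-pyridyl member and a trifluoromethyl group in the trifluoromethyl member. Left-hand side of both: the sulfine, with a methylene carbon C5 double-bonded to S6 and O1 attached to S6, where S6 is formally positive and O1 formally negative. Beside it stands an alkene, with C2 carrying two methyl groups and double-bonded to C7, which carries one hydrogen and the varied group. Right-hand side of both: one molecule, a ring of five atoms running C2, O1, S6, C5, C7 and back to C2. C5-C7 forms and O1-C2 forms, the two bonds the left-hand side lacks. C5-S6 drops to a single bond, and C7-C2 drops to a single bond. The formal charges on S6 and O1 are gone. The varied group stands directly on an atom whose bonds change: on the left, on the alkene carbon C7; on the right, on the same atom, now a ring carbon bonded to both C2 and C5.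

The four numbers rest on the structures optimised at B3LYP-D3(BJ)/def2-SVP; the four reaction energies are electronic energies, computed for the gas phase; two reaction energies within 1.0 kcal/mol of each other are too close to call; otherwise the more negative one is named as the lower; a reaction energy is, for both members, the difference between the separate, relaxed molecules of the two sides, left-hand side subtracted from right-hand side.

At M06-2X/def2-TZVP the 4-pyridyl member shows a reaction energy of -38.4 kcal/mol, the trifluoromethyl member one of -39.7 kcal/mol; the two differ by 1.3 kcal/mol, with the trifluoromethyl member the lower.

At ωB97M-V/def2-TZVP, -38.0 kcal/mol is computed as the reaction energy of the 4-pyridyl member, -38.6 kcal/mol as that of the trifluoromethyl member; neither is named as the lower, since 0.6 kcal/mol is too close to call.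

The trifluoromethyl member's reaction energy less the 4-pyridyl member's equals the energy of an exchange on paper, in which the trifluoromethyl member's reaction runs forwards and the 4-pyridyl member's backwards.

Between M06-2X/def2-TZVP and ωB97M-V/def2-TZVP the shifts in reaction energy are +0.4 kcal/mol for the 4-pyridyl member, +1.1 kcal/mol for the trifluoromethyl member; that takes the difference from -1.3 kcal/mol to -0.6 kcal/mol: a change of 0.7 kcal/mol.

From 378 reactions of this class 495 pairs were formed and counted: the median sizes are 0.6 kcal/mol for the shift of a reaction energy and 0.3 kcal/mol for the change of a difference; in eight pairs out of ten the change stays at 0.8 kcal/mol or less; a lower member can be named at M06-2X/def2-TZVP in 368 pairs: at ωB97M-V/def2-TZVP the same member is lower in 346, the other in none, and the call is too close in 22; this pair is one of the pairs counted for the class.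

For one more pair from the class, no correction is applied: the difference at M06-2X/def2-TZVP is taken over at ωB97M-V/def2-TZVP, and eight times out of ten that misses by 0.8 kcal/mol or less; in 346 of the 368 ranked pairs the lower member stays the same; a difference changes by 0.3 kcal/mol in the median, a reaction energy on its own shifts by 0.6 kcal/mol: at least twice as much; what is measured is the change of level, not the error of either level.

This pair's own difference changes by 0.7 kcal/mol between the two settings, within the rule's 0.8 kcal/mol; at M06-2X/def2-TZVP the lower reaction energy belongs to the trifluoromethyl member; at ωB97M-V/def2-TZVP the call is too close.

How often such an estimate holds was counted on some computed cases of the class; for further cases it may hold less often.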